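Which bonds have to be made and which are gone, between which labelled atoms, in the step `[CH:9]#[N+:4][CH2-:7].C/[CH:5]=[CH:3]/C=O>>C[C@@H:5]1[CH:9]=[N:4][CH2:7][C@H:3]1C=O`, and what stands on each side of it?

The step drawn here, read from left to right, is a 1,3-dipolar cycloaddition of a nitrile ylide to an alkene.

C9-C5 and C7-C3 have to be made: these two new bonds join the ends of the ylide to the two alkene carbons. C5-C3 drops to a single bond. The carbon-nitrogen triple bond of the left side appears as a carbon-nitrogen double bond on the right, and no pair of bonded atoms comes apart. The left side holds two molecules. The ylide `[CH:9]#[N+:4][CH2-:7]` carries a positive formal charge on N4 and a negative one on C7, with C9 bearing one hydrogen and C7 two. In the aldehyde `C/[CH:5]=[CH:3]/C=O`, C5 bears the methyl group and C3 the formyl group, trans across C5-C3. The right side holds one uncharged molecule, `C[C@@H:5]1[CH:9]=[N:4][CH2:7][C@H:3]1C=O`, built on a five-membered ring that contains one nitrogen atom. C5 and C3 are stereocentres in it, each with the configuration as drawn.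

The level is B3LYP-D3(BJ)/def2-SVP in the gas phase, for geometries and harmonic frequencies too; throughout this class two molecules become one; both reaction energies are differences between the separate, relaxed molecules of the two sides, product side less reactant side; free energies are for ideal gases at 298.15 K, each species at 1 atm. For this step the calculation gives a reaction energy of -64.9 kcal/mol in electronic energy and of -46.3 kcal/mol in free energy: its correction is +18.6 kcal/mol. +13.9 kcal/mol is the entropy term by itself: two freely moving molecules have become one, which trades translation and rotation for vibration; the rest of the correction, +4.7 kcal/mol, is zero-point energy and thermal enthalpy. Whatever the class, over 22,021 computed steps in which two molecules become one, the largest with 28 non-hydrogen atoms, the middle one of the corrections is +18.1 kcal/mol; four in five stay between +16.1 kcal/mol and +19.7 kcal/mol; for a step whose class is not counted, that gives: electronic reaction energy plus 18.1 kcal/mol, margin 2.0 kcal/mol. That margin comes from the classes counted, most of them cycloadditions, and does not hold for every class: many steps that join two molecules add only about 15 kcal/mol. In this one class 262 steps are counted: median correction +19.4 kcal/mol, four fifths of them between +18.3 kcal/mol and +20.3 kcal/mol; this step's own correction lies inside that range. To estimate the reaction energy in free energy of a further step of this class, add 19.4 kcal/mol to its electronic reaction energy and allow 1.1 kcal/mol, that range's farthest reach from its median; the two margins come from how far the corrections scatter; the error of the level itself is in neither. For this step the coarser estimate is -46.8 kcal/mol, the computed value -46.3 kcal/mol: 0.5 kcal/mol away, inside the coarser rule's margin of 2.0 kcal/mol. With the class known, -64.9 kcal/mol plus 19.4 kcal/mol comes to -45.5 kcal/mol, which leaves 0.8 kcal/mol to the computed -46.3 kcal/mol, inside the class's margin of 1.1 kcal/mol; on this step the rule by the count of molecules is the closer of the two.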